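What barrier and what reaction energy does each level of theory give for the step `CC(C)[N:2]=[N+:3]=[N-:5].CCO[C:1](C)=[CH2:8]>>CCO[C@@:1]1(C)[N:5]=[N:3][N:2](C(C)C)[CH2:8]1`?

Two bonds have to be made, N2-C8 and N5-C1. In the same step, C8-C1 drops to a single bond, and N2-N3 drops to a single bond. N2 is the azide nitrogen that carries the isopropyl group and N5 is the terminal nitrogen of the azide. C8 is the methylene end of the alkene, and C1 is the carbon that bears the methyl and ethoxy groups. C1 ends up joined to N5 and C8 to N2, so the product holds a ring of five atoms: C1, N5, N3, N2 and C8. The step drawn here, read from left to right, is a 1,3-dipolar cycloaddition of an azide to an alkene. At the saddle point the reacting atoms form a ring of five atoms. The saddle point and the minima on both sides were optimised at B3LYP-D3(BJ)/def2-SVP, and every other level is a single point on those structures.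

How high is the saddle point, then, at each level? The level is B3LYP-D3(BJ)/def2-SVP in the gas phase, the energies are given in electronic energy and a barrier is counted from the separated molecules, unless something else is named. The calculation gives the closure of N2-C8 and N5-C1 a barrier that comes to 19.8 kcal/mol in electronic energy above the separated molecules at B3LYP-D3(BJ)/def2-SVP in the gas phase. The first single point yields a barrier that comes to 20.0 kcal/mol in electronic energy above the separated molecules at PBE0-D3(BJ)/def2-SVP//B3LYP-D3(BJ)/def2-SVP in the gas phase. The next one assigns the step a barrier that comes to 23.2 kcal/mol in electronic energy above the separated molecules at M06-2X/6-31G(d)//B3LYP-D3(BJ)/def2-SVP in the gas phase. A further single point brings a barrier that comes to 25.4 kcal/mol in electronic energy above the separated molecules at M06-2X/6-311+G(d,p)//B3LYP-D3(BJ)/def2-SVP in the gas phase. Another one delivers a barrier that comes to 29.0 kcal/mol in electronic energy above the separated molecules at M06-2X/def2-TZVP//B3LYP-D3(BJ)/def2-SVP in the gas phase. The remaining single point yields a barrier that comes to 25.4 kcal/mol in electronic energy above the separated molecules at ωB97X-D/6-311+G(d,p)//B3LYP-D3(BJ)/def2-SVP in the gas phase.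

What separates the two ends of the step, the azide and alkene on one side and the ring product on the other? The optimised structures themselves give a -24.4 kcal/mol reaction energy in electronic energy between the separate, relaxed molecules of the two sides at B3LYP-D3(BJ)/def2-SVP in the gas phase. The single points, in the same sequence, give a -31.8 kcal/mol reaction energy in electronic energy between the separate, relaxed molecules of the two sides at PBE0-D3(BJ)/def2-SVP//B3LYP-D3(BJ)/def2-SVP in the gas phase and a -31.6 kcal/mol reaction energy in electronic energy between the separate, relaxed molecules of the two sides at M06-2X/6-31G(d)//B3LYP-D3(BJ)/def2-SVP in the gas phase. Then come a -27.6 kcal/mol reaction energy in electronic energy between the separate, relaxed molecules of the two sides at M06-2X/6-311+G(d,p)//B3LYP-D3(BJ)/def2-SVP in the gas phase and a -23.4 kcal/mol reaction energy in electronic energy between the separate, relaxed molecules of the two sides at M06-2X/def2-TZVP//B3LYP-D3(BJ)/def2-SVP in the gas phase. The sequence closes with a -28.0 kcal/mol reaction energy in electronic energy between the separate, relaxed molecules of the two sides at ωB97X-D/6-311+G(d,p)//B3LYP-D3(BJ)/def2-SVP in the gas phase.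

How far does each barrier stand from the value at the level of the optimised structures? Taking the levels in the same sequence, in electronic energy in the gas phase, the change from B3LYP-D3(BJ)/def2-SVP to PBE0-D3(BJ)/def2-SVP//B3LYP-D3(BJ)/def2-SVP moves the barrier, counted from the separated molecules, by 0.2 kcal/mol: the two values count as about the same. Next, in electronic energy in the gas phase, the change from B3LYP-D3(BJ)/def2-SVP to M06-2X/6-31G(d)//B3LYP-D3(BJ)/def2-SVP raises the barrier, counted from the separated molecules, by 3.4 kcal/mol. Then, in electronic energy in the gas phase, the change from B3LYP-D3(BJ)/def2-SVP to M06-2X/6-311+G(d,p)//B3LYP-D3(BJ)/def2-SVP raises the barrier, counted from the separated molecules, by 5.6 kcal/mol. In turn, in electronic energy in the gas phase, the change from B3LYP-D3(BJ)/def2-SVP to M06-2X/def2-TZVP//B3LYP-D3(BJ)/def2-SVP raises the barrier, counted from the separated molecules, by 9.2 kcal/mol. Lastly, in electronic energy in the gas phase, the change from B3LYP-D3(BJ)/def2-SVP to ωB97X-D/6-311+G(d,p)//B3LYP-D3(BJ)/def2-SVP raises the barrier, counted from the separated molecules, by 5.6 kcal/mol.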